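Two bonds have to be made and two broken in `CO[C:2]1=[CH:12][CH2:3][CH2:8][CH:10]=[C:1]1C.O=C1OC(=O)[CH:4]=[CH:11]1>>CO[c:2]1[cH:12][cH:3][cH:8][cH:10][c:1]1C.O=C1OC(=O)[CH2:4][CH2:11]1`: H3-C11 and H8-C4 form, H3-C3 and C8-H8 break. As drawn, from left to right, this step is a transfer of two hydrogens from a dihydroarene to an alkene, drawn as one step. Read the drawing and trust nothing else yet. H3 sits on C3 and H8 on C8, and C3 and C8 are neighbours in a six-membered ring. That ring carries a methoxy group on C2 and a methyl group on C1. C4 and C11 are the two carbons of the double bond in the five-membered ring of the other molecule, and each of them is bonded to a carbonyl carbon. On the right of the arrow the six-membered ring is a benzene ring, and C4-C11 drops to a single bond. Each hydrogen leaves one ring and lands on the other: the former H3 on C11, the former H8 on C4. That much the structures say; where the energy goes and in what sequence the bonds move, they leave open.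

Terms need fixing before any number. The level is B3LYP-D3(BJ)/def2-SVP in the gas phase, the energies are given in electronic energy and a barrier is counted from the complex of the two partners, unless something else is named. Bond orders are Wiberg bond orders in the IAO basis.

At a point near the start of the stretch, how far does H3 stand from C11, and H8 from C4? Once 24% of the stretch of the path in which the bonds change lies behind, the electronic energy at B3LYP-D3(BJ)/def2-SVP in the gas phase has come to 16.5 kcal/mol above the complex of the two partners; H3-C11 measures 1.71 Å (bond order 0.12), H8-C4 measures 1.95 Å (0.07), H3-C3 measures 1.13 Å (0.80), C8-H8 measures 1.12 Å (0.86).

Where does the transition state lie? 46% of the stretch of the path in which the bonds change lies before the transition state. How high is it? The calculation gives a barrier of 24.3 kcal/mol above the complex of the two partners, in electronic energy at B3LYP-D3(BJ)/def2-SVP in the gas phase. Beside that stands a barrier of 34.6 kcal/mol above the complex of the two partners, in electronic energy at ωB97M-V/def2-TZVP//B3LYP-D3(BJ)/def2-SVP in the gas phase. How far have the four bonds come at that saddle point? Early or late is judged here by the bond orders: on average the four forming and breaking bonds have come 36% of their way at the transition state (early under 40%, late over 60%), which makes it early; the place on the way, in per cent of the stretch, is a second measure.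

Do the bonds change together or one after the other? Along the path C8-H8 lags behind H3-C3, and along the path H8-C4 lags behind H3-C3. By how much does C8-H8 trail H3-C3? H3-C3 reaches half of its change at 45% of the stretch of the path in which the bonds change, and C8-H8 reaches half of its change at 65% of that stretch. And what of the pair around H8, C8-H8 and H8-C4? Along the path C8-H8 and H8-C4 change together. The path has a single stage.

Further along, which carbons hold H3 and H8? Once 95% of the stretch of the path in which the bonds change lies behind, the electronic energy at B3LYP-D3(BJ)/def2-SVP in the gas phase has come to 18.9 kcal/mol below the complex of the two partners; H3-C11 measures 1.09 Å (bond order 0.87), H8-C4 measures 1.10 Å (0.84), H3-C3 measures 1.88 Å (0.05), C8-H8 measures 1.90 Å (0.06). Take care: at 95% of that stretch the path is not yet at its end: the energy there lies 20.6 kcal/mol above the minimum at the product end of the path. For the whole step the calculation finds a reaction energy that comes to -39.5 kcal/mol between the minima at the two ends of the path, in electronic energy at B3LYP-D3(BJ)/def2-SVP in the gas phase.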